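Which bonds change in the step `C[SiH:8](C)[O:1]/[C:7](C(F)(F)F)=[CH:5]\[C:6](c1ccoc1)=[O:9]>>C[SiH:8](C)[O:9]/[C:6](c1ccoc1)=[CH:5]\[C:7](C(F)(F)F)=[O:1]`, and what barrier does it carry?

Si8 bears two methyl groups and one hydrogen, and its remaining bond goes to O1. O1 sits on C7, which also carries a trifluoromethyl group and a double bond to C5. C5 bears one hydrogen and a single bond to C6. C6 is a carbonyl carbon: it has a double bond to O9 and carries a furan ring, bonded through the beta carbon of that ring. O1 and O9 thus stand at the two ends of the chain of C7, C5 and C6. As drawn, O1 and C6 lie on the same side of the double bond between C7 and C5.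

The step drawn here, read from left to right, is a 1,5-shift of a silyl group between the two oxygens of a silyl enol ether of a 1,3-dicarbonyl compound.

The reactant has its dimethylsilyl group on the oxygen at the carbon bearing the trifluoromethyl group, and its free carbonyl at the carbon bearing the furan ring. In this step O9-Si8 forms and O1-Si8 breaks. C6-C5 rises to a double bond, and C5-C7 drops to a single bond. C7-O1 rises to a double bond, and O9-C6 drops to a single bond. The methyl groups, the hydrogen on Si8, the hydrogen on C5, the trifluoromethyl group and the furan ring all keep their places. New in the product `C[SiH:8](C)[O:9]/[C:6](=[CH:5]\[C:7](=[O:1])C(F)(F)F)c1ccoc1` are the enol ether at C6, which bears O9 and the furan ring, and the trifluoromethyl ketone at C7, where O1 is now the carbonyl oxygen.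

Barriers from the reactant at its lowest located minimum, in electronic energy, in the gas phase, on geometries optimised at B3LYP-D3(BJ)/def2-SVP. This step's barrier reads 8.2 kcal/mol at B3LYP/def2-SVP and 8.4 kcal/mol at B3LYP-D3(BJ)/def2-SVP, a move by +0.2 kcal/mol. For that change the class's median is -0.3 kcal/mol over 49 steps computed alike; eight of ten lie between -0.8 kcal/mol and +0.5 kcal/mol; this step lies inside that span. A small median move, -0.3 kcal/mol: on a next step of this class computed alike allow for 0.8 kcal/mol around the barrier at B3LYP/def2-SVP with the median added: so near the sum came to the barrier at B3LYP-D3(BJ)/def2-SVP in eight of ten or more of these steps. Tried on this step: 7.9 kcal/mol expected, 8.4 kcal/mol found at B3LYP-D3(BJ)/def2-SVP: off by 0.5 kcal/mol, inside the allowance.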